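Read as drawn, `COC(OC)[C@@H:8]([CH:6]=[CH2:1])[S:3][C:9]#[N:7]>>COC(OC)/[CH:8]=[CH:6]/[CH2:1][N:7]=[C:9]=[S:3]` places a dimethoxymethyl group on C8, the carbon that also bears the sulfur S3 of the thiocyanate unit and the alkene carbon C6. C6 is doubly bonded to C1, a methylene end, and S3 is joined to C9, which is triply bonded to N7. Across the step, N7-C1 forms and S3-C8 breaks, C6-C1 drops to a single bond, C9-N7 drops to a double bond, C8-C6 rises to a double bond and C9-S3 rises to a double bond. The reacting atoms S3, C9, N7, C1, C6 and C8 form a ring of six atoms at the transition state. The step drawn here, read from left to right, is a [3,3]-sigmatropic rearrangement of an allylic cyanate or thiocyanate to an isocyanate or isothiocyanate.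

From these structures one would expect a single cyclic transition state with no intermediate, and so a path of one stage. The forecaster judged the break at C8 to be the energetically demanding part. It reasoned that the nitrogen of the thiocyanate unit would attach easily to C1 as a good nucleophile. The forecaster argued, mistakenly, that the oxygens of the dimethoxymethyl group could donate electron density into a partly positive C8; a saturated carbon separates them from C8, and the group withdraws inductively. The forecaster concluded that S3-C8 should change before N7-C1. The forecaster reasoned that the isothiocyanate should be the more stable arrangement, and that the transition state should not be late. With both bond changes partly advanced, the transition state should be central. The forecaster expected the dimethoxymethyl group to lower the barrier a little.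

The setting, unless another is named: electronic energy, B3LYP-D3(BJ)/def2-SVP, the gas phase, with a barrier measured from the minimum at the reactant end of the path. Bond orders are Wiberg bond orders in the IAO basis. The blind forecast that the path would run in one stage holds: the path runs in one stage.

Take N7-C1 and S3-C8 on the climb: the point at 26% of the stretch of the path in which the bonds change has an electronic energy at B3LYP-D3(BJ)/def2-SVP in the gas phase of 13.4 kcal/mol above the minimum at the reactant end of the path, with 2.53 Å for N7-C1 (bond order 0.09), 2.33 Å for S3-C8 (0.58).

Where does the transition state lie? 48% of the stretch of the path in which the bonds change lies before the transition state. Looking again at N7-C1 and S3-C8, the point at 51% of the stretch of the path in which the bonds change has an electronic energy at B3LYP-D3(BJ)/def2-SVP in the gas phase of 16.8 kcal/mol above the minimum at the reactant end of the path, with 2.12 Å for N7-C1 (bond order 0.33), 2.62 Å for S3-C8 (0.29). From the point at 51% of that stretch the energy has 29.9 kcal/mol yet to fall to the minimum at the product end of the path. The step has a reaction energy that comes to -13.1 kcal/mol between the minima at the two ends of the path, in electronic energy at B3LYP-D3(BJ)/def2-SVP in the gas phase.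

How far have the two bonds come at the transition state? The blind forecast that the transition state would be central holds: early or late is judged here by the bond orders: on average the two forming and breaking bonds have come 47% of their way at the transition state (early under 40%, late over 60%), which makes it central; the place on the way, in per cent of the stretch, is a second measure.

Do the bonds change together or one after the other? The blind forecast that S3-C8 would change before N7-C1 along the path holds: along the path S3-C8 changes before N7-C1. S3-C8 reaches half of its change at 37% of the stretch of the path in which the bonds change, and N7-C1 reaches half of its change at 60% of that stretch.

How high is the transition state? The calculation arrives at a barrier that comes to 25.3 kcal/mol above the minimum at the reactant end of the path, in electronic energy at ωB97M-V/def2-TZVP//B3LYP-D3(BJ)/def2-SVP in the gas phase. The path itself has a barrier that comes to 16.8 kcal/mol above the minimum at the reactant end of the path, in electronic energy at B3LYP-D3(BJ)/def2-SVP in the gas phase. The blind forecast of 27.0 kcal/mol for the barrier in electronic energy above the minimum at the reactant end of the path at B3LYP-D3(BJ)/def2-SVP in the gas phase lies 10.2 kcal/mol over the calculated value. On the same geometries the more reliable ωB97M-V/def2-TZVP gives this step a reaction energy of -5.6 kcal/mol.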